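From `[CH:8]#[N+:9][S-:6].CN(C)[C:1]#[N:4]>>CN(C)[c:1]1[s:6][n:9][cH:8][n:4]1`, the bonds to be made are C8-N4 and S6-C1, and the triple bonds to be given up are C8-N9 and N4-C1. The step drawn here, read from left to right, is a 1,3-dipolar cycloaddition of a nitrile sulfide to a cyano group. The left side holds two molecules. One is the nitrile sulfide `[CH:8]#[N+:9][S-:6]`: C8 carries one hydrogen, N9 bears the formal positive charge and S6 the formal negative charge. The other is `CN(C)[C:1]#[N:4]`, whose cyano carbon C1 carries a dimethylamino group. The right side holds `CN(C)[c:1]1[s:6][n:9][cH:8][n:4]1`. This product is one uncharged molecule with a five-membered ring of one sulfur, two nitrogen and two carbon atoms. C8-N4 forms between the hydrogen-bearing carbon of the nitrile sulfide and the cyano nitrogen, and S6-C1 forms between its sulfur and the cyano carbon. Neither triple bond breaks apart: the atoms of C8-N9 and of N4-C1 stay bonded to each other as ring members of the product. The formal charges on N9 and S6 are absent from the product as drawn. Each reaction energy is the difference between the separate, relaxed molecules of the two sides: what the product side has, less what the reactant side has; a single level serves throughout, B3LYP-D3(BJ)/def2-SVP in the gas phase, for geometries and harmonic frequencies too; throughout this class two molecules become one. The correction of this step is +4.9 kcal/mol: its reaction energy is -63.9 kcal/mol in electronic energy and -59.0 kcal/mol with zero-point energy. Joining two molecules into one turns part of their free motion into vibrations; each vibration holds zero-point energy even at absolute zero, and the product side carries more of that energy. Over 22,029 computed steps of every class in which two molecules become one (up to 28 non-hydrogen atoms), the median correction is +4.5 kcal/mol, four in five from +3.4 kcal/mol to +5.6 kcal/mol; so a step of no known class is estimated by its electronic reaction energy plus 4.5 kcal/mol, with 1.1 kcal/mol as the margin. That margin comes from the classes counted, most of them cycloadditions, and holds less often outside them. In this class by itself 61 steps are counted: a median correction of +3.7 kcal/mol, with four in five from +3.4 kcal/mol to +4.9 kcal/mol; the step told here stands at the upper end of that range. The reaction energy with zero-point energy of a further step of this class is estimated by its electronic reaction energy plus 3.7 kcal/mol, the margin being 1.2 kcal/mol, as far as that range reaches from the median; a margin here is on the correction alone, not on the reaction energy's own accuracy. Worked on this step, the rule by the count of molecules gives -59.4 kcal/mol; computed: -59.0 kcal/mol; 0.4 kcal/mol apart, inside the count's margin of 1.1 kcal/mol. With the class known, -63.9 kcal/mol plus 3.7 kcal/mol comes to -60.2 kcal/mol, which leaves 1.2 kcal/mol to the computed -59.0 kcal/mol, inside the class's margin of 1.2 kcal/mol; on this step the rule by the count of molecules is the closer of the two.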